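`C[C:3]1=[C:8](Br)[C@@:2]2(F)[C:11](=O)[O:7][C@@H:4]1[CH:9]=[CH:10]2`

Look first at what you can read straight off the drawing. C2 is a bridgehead carbon carrying fluorine, and its neighbour C8 carries bromine. The other bridgehead, C4, carries one hydrogen, and its neighbour C3 carries a methyl group. A short bridge joins the two bridgeheads: C11, with its carbonyl oxygen, and O7. Two further links join them as well, C8 with C3 and C10 with C9, each a double bond. Here is the step as drawn: `C[C:3]1=[C:8](Br)[C@@:2]2(F)[C:11](=O)[O:7][C@@H:4]1[CH:9]=[CH:10]2>>O=[C:11]=[O:7].C[c:3]1[cH:4][cH:9][cH:10][c:2](F)[c:8]1Br`. As drawn, from left to right, this step is a retro-Diels-Alder loss of carbon dioxide from the bicyclic adduct of a 2-pyrone and an alkyne.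

What has to give way? Two bonds break, C2-C11 and C4-O7, and the bridge leaves as carbon dioxide. What remains is a benzene ring that keeps the fluorine, the bromine and the methyl group.

How far downhill should that be? The forecaster reasoned that the departing bridge gains a second strong double bond. It reasoned that the ring gains aromatic stabilization as well. From those two gains you would expect a step that runs strongly downhill. And how high should the climb be? The forecaster expected part of the ring's stabilization to be felt already at the transition state. It concluded that the barrier should stay below that of a loss leaving a nonaromatic diene.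

Now fix what the numbers will mean. The level is ωB97M-V/def2-TZVP//B3LYP-D3(BJ)/def2-SVP in the gas phase and the energies are given in electronic energy, unless something else is named; a barrier is counted from the reactant at its lowest located minimum.

So how high is the saddle point? The calculation gives a barrier of 19.5 kcal/mol in electronic energy above the reactant at its lowest located minimum at ωB97M-V/def2-TZVP//B3LYP-D3(BJ)/def2-SVP in the gas phase. The blind forecast of 27.0 kcal/mol for the barrier in electronic energy above the reactant at its lowest located minimum at ωB97M-V/def2-TZVP//B3LYP-D3(BJ)/def2-SVP in the gas phase lies 7.5 kcal/mol over the calculated value.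

Where else can you start counting? The path has a minimum of its own at the reactant end. Counted that way, the climb comes to a barrier of 19.5 kcal/mol in electronic energy above the minimum at the reactant end of the path at ωB97M-V/def2-TZVP//B3LYP-D3(BJ)/def2-SVP in the gas phase.

Now hold the structures still and change the method. Keeping the structures of the saddle point and of the minima on both sides as B3LYP-D3(BJ)/def2-SVP gave them, the barrier in electronic energy above the reactant at its lowest located minimum in the gas phase is 14.5 kcal/mol at B3LYP-D3(BJ)/def2-SVP, 14.4 kcal/mol at B3LYP/6-31G(d), 19.9 kcal/mol at M06-2X/def2-TZVP, 16.9 kcal/mol at PBE0-D3(BJ)/def2-TZVP and 19.5 kcal/mol at ωB97M-V/def2-TZVP. What does each change do, measured from the level of the geometries? In electronic energy in the gas phase, the change from B3LYP-D3(BJ)/def2-SVP to B3LYP/6-31G(d)//B3LYP-D3(BJ)/def2-SVP moves the barrier, counted from the reactant at its lowest located minimum, by 0.1 kcal/mol, which counts as about the same. Next, in electronic energy in the gas phase, the change from B3LYP-D3(BJ)/def2-SVP to M06-2X/def2-TZVP//B3LYP-D3(BJ)/def2-SVP raises the barrier, counted from the reactant at its lowest located minimum, by 5.4 kcal/mol. For the third, in electronic energy in the gas phase, the change from B3LYP-D3(BJ)/def2-SVP to PBE0-D3(BJ)/def2-TZVP//B3LYP-D3(BJ)/def2-SVP raises the barrier, counted from the reactant at its lowest located minimum, by 2.4 kcal/mol.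

Where does the step lead? The calculation has a -50.0 kcal/mol reaction energy in electronic energy between the minima at the two ends of the path at ωB97M-V/def2-TZVP//B3LYP-D3(BJ)/def2-SVP in the gas phase. You also find a -55.1 kcal/mol reaction energy in electronic energy between the minima at the two ends of the path at B3LYP-D3(BJ)/def2-SVP in the gas phase. Finally there is a -46.6 kcal/mol reaction energy in electronic energy between the separate, relaxed molecules of the two sides at ωB97M-V/def2-TZVP//B3LYP-D3(BJ)/def2-SVP in the gas phase. The blind forecast of -45.0 kcal/mol for the reaction energy in electronic energy between the separate, relaxed molecules of the two sides at ωB97M-V/def2-TZVP//B3LYP-D3(BJ)/def2-SVP in the gas phase lies 1.6 kcal/mol over the calculated value and counts as a hit.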